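Which bonds have to be made and broken in `O=[C:7]=[C:2](Cl)Cl.CC(=O)N(C)C[C:9]#[CH:6]>>CC(=O)N(C)C[C:9]1=[CH:6][C:2](Cl)(Cl)[C:7]1=O`, and how high is the barrier of this step?

The step drawn here, read from left to right, is a [2+2] cycloaddition of a ketene with an alkyne to a cyclobutenone. Two bonds have to be made, C2-C6 and C7-C9. Of the bonds already there, C2-C7 drops to a single bond, and C9-C6 goes from triple to double. Now the two molecules as drawn. In the ketene, C7 is the central carbon, with a double bond to oxygen and a double bond to C2. C2 is the outer carbon and bears two chlorine atoms. The other molecule is a terminal alkyne. Its end carbon, C6, bears one hydrogen. Its inner carbon, C9, bears a methylene group, and that methylene is attached to the nitrogen of an amide, a nitrogen that also carries a methyl group and an acetyl group. The new bonds join the chlorine-bearing carbon to the hydrogen-bearing alkyne end, and the central ketene carbon to the alkyne carbon with the side chain. New in the product is a four-membered ring, C2, C6, C9, C7: C2 is now a saturated carbon with its two chlorine atoms, C7 a ring ketone carbon, C6 a ring alkene carbon with its hydrogen, and C9 a ring alkene carbon with the amide side chain.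

The two barriers told here count from the separated molecules; in this class two molecules meet at the saddle point; all at B3LYP-D3(BJ)/def2-SVP, geometries and harmonic frequencies too, as ideal gases at 298.15 K and 1 atm each. From electronic to Gibbs free energy a barrier adds three changes: zero-point energy, thermal enthalpy, and entropy times minus the temperature. In free energy the barrier of this step reads 22.9 kcal/mol, in electronic energy 8.2 kcal/mol: they differ by the correction, +14.7 kcal/mol. The entropy term alone comes to +14.7 kcal/mol: at the saddle point two molecules move as one unit, and free motion has turned into vibration. The corrections of 102 counted steps of the class have a median of +12.4 kcal/mol; four fifths lie from +10.4 kcal/mol to +14.0 kcal/mol; the step told here lies over that range. On a further step of the class add 12.4 kcal/mol to the electronic barrier and keep a margin of 2.0 kcal/mol: that held in at least four of five counted steps. On this step the rule predicts 20.6 kcal/mol, the calculation finds 22.9 kcal/mol, 2.3 kcal/mol away, outside the margin. B3LYP-D3(BJ)/def2-SVP puts this step's electronic barrier too low: on the same geometries ωB97M-V/def2-TZVP gives 17.3 kcal/mol.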